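`Fc1ccc([C:4]#[N+:2][O-:6])cc1.Cl[C:8]#[CH:1]>>Fc1ccc(-[c:4]2[n:2][o:6][cH:1][c:8]2Cl)cc1`

`Fc1ccc([C:4]#[N+:2][O-:6])cc1.C[C:8]#[CH:1]>>C[c:8]1[c:4](-c2ccc(F)cc2)[n:2][o:6][cH:1]1`

The two reactions drawn here belong to one class: read from left to right, each is a 1,3-dipolar cycloaddition of a nitrile oxide to an alkyne.

The single change between the two structures stands on C8: the chloro member carries a chlorine atom there, the methyl member a methyl group. The first reactant in each is the same nitrile oxide: a para-fluorophenyl ring on C4, C4 triple-bonded to N2, which bears the positive charge, and N2 bonded to O6, which bears the negative charge. The second reactant is a terminal alkyne, chloroethyne in the chloro member and propyne in the methyl member, with a triple bond between C8 and C1 and a hydrogen on C1. In both reactions two new bonds form, C4-C8 and O6-C1, and no pair of atoms bonded in the reactants comes apart. C4-N2 and C8-C1, triple in the reactants, are ring bonds in the products. The varied group sits directly on C8, an atom that takes up a new bond. The products are isoxazoles, five-membered rings running O6, N2, C4, C8, C1, with the para-fluorophenyl ring on C4 and the hydrogen on C1, while C8 keeps its group.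

The numbers compared are electronic energies at B3LYP-D3(BJ)/def2-SVP; the energies in both media rest on the geometries optimised in the gas phase; for either member a barrier is the height above the separated molecules; two barriers that lie 1.0 kcal/mol or less apart count as too close to call.

The chloro member comes to a barrier of 11.8 kcal/mol in the gas phase, the methyl member to one of 13.0 kcal/mol: the chloro member has the lower barrier, by 1.2 kcal/mol.

The chloro member's barrier stands at 13.6 kcal/mol and the methyl member's at 14.6 kcal/mol in a conductor-like polarizable continuum model of acetonitrile; with 1.0 kcal/mol between the two, the barriers are too close to call.

Between the gas phase and the conductor-like model of acetonitrile the two barriers move by +1.8 kcal/mol (the chloro member) and +1.6 kcal/mol (the methyl member); with its sign, as the methyl member's barrier less the chloro member's, the gap reads +1.2 kcal/mol and then +1.0 kcal/mol: a move of 0.2 kcal/mol.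

Across 101 counted pairs of 82 reactions in this class, the same change of medium moves a barrier by 2.0 kcal/mol in the median and a pair's gap by 0.3 kcal/mol, sizes without sign; eight of ten gaps move by 0.9 kcal/mol or less; of the 51 pairs whose gap is called in the gas phase, the order in the conductor-like model of acetonitrile is the same in 43, the reverse in none and too close to call in 8; this pair is one of those counted.

When a further pair of the class is taken up, the gap in the gas phase stands for the gap in the conductor-like model of acetonitrile, give or take 0.9 kcal/mol in eight cases of ten; the barriers themselves move at least twice as far: 2.0 kcal/mol in the median against 0.3 kcal/mol; what is counted is what the change of medium does to a pair's gap, not the error of the continuum model.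

The gap of this pair moves by 0.2 kcal/mol, which lies within the 0.9 kcal/mol that covers eight cases of ten; and the order that is called in the gas phase cannot be called in the conductor-like model of acetonitrile.

How often such an estimate holds was counted on some computed cases of the class; for further cases it may hold less often.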